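`C[N+:5](C)([O-:8])[CH2:3]/[CH:9]=[CH:6]/c1ccc(C#N)cc1`

One swap to keep in mind: the group on C6 is a 4-cyanophenyl in `C[N+:5](C)([O-:8])[CH2:3]/[CH:9]=[CH:6]/c1ccc(C#N)cc1` and a tert-butyl in `CC(C)(C)/[CH:6]=[CH:9]/[CH2:3][N+:5](C)(C)[O-:8]`. Nothing else differs. In the 4-cyanophenyl member a ring stands between C6 and the cyano group, while in the tert-butyl member a carbon with three methyl groups is bonded straight to C6.

The step, with labels, for the 4-cyanophenyl member: `C[N+:5](C)([O-:8])[CH2:3]/[CH:9]=[CH:6]/c1ccc(C#N)cc1>>C[N:5](C)[O:8][C@@H:6](c1ccc(C#N)cc1)[CH:9]=[CH2:3]`. And for the tert-butyl member: `CC(C)(C)/[CH:6]=[CH:9]/[CH2:3][N+:5](C)(C)[O-:8]>>CC(C)(C)[C@H:6]([CH:9]=[CH2:3])[O:8][N:5](C)C`. Reading the drawings, C6-O8 forms and C3-N5 breaks, while C9-C3 rises to a double bond and C6-C9 drops to a single bond. N5 starts with a formal plus charge and O8 with a formal minus, and the product carries neither, with O8 bonded to both N5 and C6. The varied group therefore sits directly on an atom that gains a bond.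

Open questions for these notes: what does the swap do to the barrier? Does the new bond at C6 respond to it, or the breaking bond at the other end of the chain?

Barrier, then. Energies are given in electronic energy at ωB97M-V/def2-TZVP//B3LYP-D3(BJ)/def2-SVP in the gas phase, unless something else is named, and a barrier is counted from the reactant at its lowest located minimum. In the calculation, from the 4-cyanophenyl member to the tert-butyl member the barrier in electronic energy above the reactant at its lowest located minimum at ωB97M-V/def2-TZVP//B3LYP-D3(BJ)/def2-SVP in the gas phase goes down by 1.3 kcal/mol, from 21.9 kcal/mol to 20.6 kcal/mol.

On to the two transition states, where bond orders are Wiberg bond orders in the IAO basis, at B3LYP-D3(BJ)/def2-SVP. As for their place on the path, the transition state is central in both members.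

How far has C6-O8 come, the bond on the carbon that carries the group? For that bond and for the mean of the two, the two members are about the same in the mean share of their change in bond order that the two forming and breaking bonds have made and the share of its change in bond order that C6-O8 has made, all at the transition state.

What about C3-N5? Here the share of its change in bond order that C3-N5 has made at the transition state of the tert-butyl member, 57%, is smaller than that at the transition state of the 4-cyanophenyl member, 67%.

Which bond has come further inside each member? Taking the 4-cyanophenyl member, at the transition state of the 4-cyanophenyl member, C3-N5 is further along than C6-O8. Likewise for the other one, at the transition state of the tert-butyl member, C6-O8 is less advanced than C3-N5.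

How evenly do the two bonds share the change? The computed answer: the synchronicity at the transition state of the tert-butyl member, 0.66, is larger than that at the transition state of the 4-cyanophenyl member, 0.58.

Where does the step end? For the two products, the reaction energy in electronic energy between the separate, relaxed molecules of the two sides at ωB97M-V/def2-TZVP//B3LYP-D3(BJ)/def2-SVP in the gas phase for the 4-cyanophenyl member, -9.8 kcal/mol, is higher than that for the tert-butyl member, -12.3 kcal/mol.

Then the pair of barriers at the level of the geometries, where the barrier in electronic energy above the reactant at its lowest located minimum at B3LYP-D3(BJ)/def2-SVP in the gas phase for the 4-cyanophenyl member, 9.7 kcal/mol, and that for the tert-butyl member, 9.6 kcal/mol, are about the same.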